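`C1CC1[C:4]([CH:9]=[CH2:8])=[CH2:7].O=C/[CH:3]=[CH:2]/Cl`

Three double bonds have to give way and one new double bond has to appear: C4-C7 drops to a single bond, C8-C9 drops to a single bond, C3-C2 drops to a single bond, and C9-C4 rises to a double bond. Two new carbon-carbon single bonds then close a ring of six atoms, and the choice of those two bonds is where the fork lies.

The partners are the diene `C1CC1[C:4]([CH:9]=[CH2:8])=[CH2:7]` and the alkene `O=C/[CH:3]=[CH:2]/Cl`. On the diene, C4 carries the cyclopropyl ring, C7 is the methylene end next to it, and C8 is the methylene end on C9. On the alkene, C3 carries the aldehyde group and C2 carries the chlorine, and the two groups stand on opposite sides of C3-C2 as drawn.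

On the para paths, C8-C3 forms and C7-C2 forms, and the product is `O=C[C@@H:3]1[CH2:8][CH:9]=[C:4](C2CC2)[CH2:7][C@H:2]1Cl`, with C4 across the ring from C3. On the meta paths, C8-C2 forms and C7-C3 forms, and C7 ends up between C4 and C3. The exo meta path gives `O=C[C@@H]1CC(C2CC2)=CC[C@H]1Cl` and the endo meta path gives `O=C[C@H]1CC(C2CC2)=CC[C@@H]1Cl`. These are mirror images, and the hand drawn is arbitrary: each path gives both enantiomers. Each pairing goes by two names, endo and exo, which makes four paths. In all four the aldehyde C=O is s-cis to the reacting double bond beside it, and in each the reacting atoms form a ring of six atoms at the transition state.

A note on terms before the structures: by bond order is meant the Wiberg bond order in the IAO basis, by charge the IAO charge, at B3LYP-D3(BJ)/def2-SVP. Three things are open. How far has each new bond come at its transition state? How high is each barrier? Do the barriers pick out one path?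

Take the endo para path. The optimised structure has lengths of 2.57 Å for C8-C3 and 2.07 Å for C7-C2 at the transition state of the endo para path. The alkene carbons there carry a charge of -0.22 e on C3 and a charge of -0.09 e on C2.

The exo meta path pairs the atoms the other way, and its saddle point comes with lengths of 2.09 Å for C8-C2 and 2.47 Å for C7-C3 at the transition state of the exo meta path. The alkene carbons there carry a charge of -0.10 e on C2 and a charge of -0.21 e on C3.

Back on the para pairing, the exo para path has lengths of 2.59 Å for C8-C3 and 2.04 Å for C7-C2 at the transition state of the exo para path. Its alkene carbons carry a charge of -0.23 e on C3 and a charge of -0.09 e on C2.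

The remaining one, the endo meta path, has lengths of 2.08 Å for C8-C2 and 2.47 Å for C7-C3 at the transition state of the endo meta path. Its alkene carbons carry a charge of -0.11 e on C2 and a charge of -0.20 e on C3.

Now the energies, with the convention up front: unless something else is named, an energy here is an electronic energy at ωB97M-V/def2-TZVP on geometries from B3LYP-D3(BJ)/def2-SVP in the gas phase, and a barrier is counted from the separated molecules. Set all four paths side by side. In rising order of the barrier in electronic energy above the separated molecules at ωB97M-V/def2-TZVP//B3LYP-D3(BJ)/def2-SVP in the gas phase: the endo para path, 15.9 kcal/mol, and the endo meta path, 16.4 kcal/mol, and the exo para path, 16.7 kcal/mol, about the same; the exo meta path, 17.9 kcal/mol. The series shows a range of 2.0 kcal/mol between the lowest and the highest value of the barrier in electronic energy above the separated molecules at ωB97M-V/def2-TZVP//B3LYP-D3(BJ)/def2-SVP in the gas phase in the series.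

So do the barriers pick out one path? The endo para path and the endo meta path lie too close to name a winner, and the barrier in electronic energy above the separated molecules at ωB97M-V/def2-TZVP//B3LYP-D3(BJ)/def2-SVP in the gas phase of the endo meta path and that of the endo para path lie 0.5 kcal/mol apart, which counts as about the same. Within the para pairing, switching from endo to exo gives the next gap: the barrier in electronic energy above the separated molecules at ωB97M-V/def2-TZVP//B3LYP-D3(BJ)/def2-SVP in the gas phase of the exo para path and that of the endo para path lie 0.8 kcal/mol apart, which counts as about the same. With both the pairing and the shape changed, the barrier in electronic energy above the separated molecules at ωB97M-V/def2-TZVP//B3LYP-D3(BJ)/def2-SVP in the gas phase of the exo meta path lies 2.0 kcal/mol above that of the endo para path.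

And the products at the end of each path? In rising order of the reaction energy in electronic energy between the separate, relaxed molecules of the two sides at ωB97M-V/def2-TZVP//B3LYP-D3(BJ)/def2-SVP in the gas phase: the endo meta path, -48.5 kcal/mol, and the endo para path, -48.5 kcal/mol, and the exo meta path, -48.5 kcal/mol, and the exo para path, -48.5 kcal/mol, about the same.

Back to the transition states, and to what sets them apart. Where do they stand on the road from the two molecules to the ring? The transition state is early in all four paths.

Now look at the bond to C2, the carbon with the chlorine, in each path: is it the one that has come further? C7-C2 is further along than C8-C3 at the transition state of the endo para path, and at the transition state of the exo meta path, C8-C2 is further along than C7-C3. For the other two paths, at the transition state of the exo para path, C7-C2 is further along than C8-C3, and at the transition state of the endo meta path, C7-C3 is less advanced than C8-C2.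

One more look at the barriers, this time on the energies of the optimised structures themselves. The endo para path has a barrier of 7.5 kcal/mol in electronic energy above the separated molecules at B3LYP-D3(BJ)/def2-SVP in the gas phase on the endo para path. The exo meta path has a barrier of 9.9 kcal/mol in electronic energy above the separated molecules at B3LYP-D3(BJ)/def2-SVP in the gas phase on the exo meta path. The exo para path has a barrier of 8.7 kcal/mol in electronic energy above the separated molecules at B3LYP-D3(BJ)/def2-SVP in the gas phase on the exo para path. The endo meta path has a barrier of 8.6 kcal/mol in electronic energy above the separated molecules at B3LYP-D3(BJ)/def2-SVP in the gas phase on the endo meta path.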